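Start with what the forecaster could see: the drawn reaction, the bonds that change, the level and the medium. Every figure from the calculation was hidden from it. The reaction as drawn is `[BH3-:4][NH3+:5].COC(=O)C[C@@H](C)[CH:7]=[O:2]>>[BH2:4][NH2:5].COC(=O)C[C@@H](C)[CH2:7][OH:2]`.

As drawn, from left to right, this step is a transfer of two hydrogens from an amine borane to a carbonyl group. Partner A is `[BH3-:4][NH3+:5]`, which bears B4, N5, H4 and H5, and partner B is `COC(=O)C[C@@H](C)[CH:7]=[O:2]`, which bears O2 and C7. In the first molecule, B4 and N5 are joined, and each carries three hydrogens, H4 on boron and H5 on nitrogen among them. In the second, C7 is an aldehyde carbon doubly bonded to O2. It stands next to a carbon with a methyl branch, and a methylene links that carbon to the methyl ester group. Two bonds form, H4-C7 and H5-O2, and two break, B4-H4 and H5-N5. So H4 goes from boron to carbon, and H5 goes from nitrogen to oxygen.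

The forecaster reasoned that the boron hydrogens carried negative charge and that the carbonyl carbon was electrophilic. The forecaster reasoned that the nitrogen hydrogens were acidic and that the carbonyl oxygen was basic. It thought that stretching a boron-hydrogen and a nitrogen-hydrogen bond at one time would still cost energy. It argued that the methyl branch should make the aldehyde a little less electrophilic and should push the barrier up slightly. The forecaster guessed one figure for the barrier from these points. The forecaster judged the move of H4 to be the more demanding event and expected it to lead. It guessed a length for H4-C7 on that reasoning. The forecaster expected the move of H5 to trail and guessed a length for H5-N5 as well. Averaged over both moves, the transition state should sit midway between reactant and product, and the forecaster concluded that it would be central.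

Now the calculation. The path has a single stage, and its saddle point has a single imaginary frequency of 639i cm-1. Take the new bond on the aldehyde carbon, which ends with H4-C7 at 1.11 Å at the product end of the path; the optimised saddle point has H4-C7 at 1.36 Å at the transition state. The forecast of 1.45 Å for H4-C7 was 0.09 Å too long, which counts as a hit. The bond on nitrogen starts with H5-N5 at 1.02 Å at the reactant end of the path and then stands with H5-N5 at 1.13 Å at the transition state. The forecast of 1.15 Å for H5-N5 was 0.02 Å too long, which counts as a hit. The two remaining bonds show H5-O2 at 1.40 Å and B4-H4 at 1.39 Å.

Next comes the energy. Unless something else is named, an energy here is an enthalpy at ωB97M-V/def2-TZVP on geometries from B3LYP-D3(BJ)/def2-SVP in the gas phase, and a barrier is counted from the separated molecules. For the whole step, the calculation gives a -22.7 kcal/mol reaction energy in enthalpy between the separate, relaxed molecules of the two sides at ωB97M-V/def2-TZVP//B3LYP-D3(BJ)/def2-SVP in the gas phase. The saddle point sits behind a barrier in enthalpy above the complex of the two partners at ωB97M-V/def2-TZVP//B3LYP-D3(BJ)/def2-SVP in the gas phase that comes to 9.8 kcal/mol. The second figure a chemist wants is a barrier in enthalpy above the separated molecules at ωB97M-V/def2-TZVP//B3LYP-D3(BJ)/def2-SVP in the gas phase that comes to -1.2 kcal/mol. The blind forecast of 24.0 kcal/mol for the barrier in enthalpy above the separated molecules at ωB97M-V/def2-TZVP//B3LYP-D3(BJ)/def2-SVP in the gas phase was 25.2 kcal/mol too high. The separated molecules first bind to a complex that lies 11.0 kcal/mol below them; the saddle point lies above that complex and below the separated molecules: hence the minus sign.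

Each partner pays to reach its saddle-point shape: the electronic distortion energy of partner B at B3LYP-D3(BJ)/def2-SVP in the gas phase, 18.1 kcal/mol, is smaller than that of partner A, 20.5 kcal/mol. Against that stands an electronic interaction energy of -47.0 kcal/mol between the two distorted partners at the transition state at B3LYP-D3(BJ)/def2-SVP in the gas phase. On the orbital side, the gap from the HOMO of partner B to the LUMO of partner A at B3LYP-D3(BJ)/def2-SVP, 7.3 eV, is larger than the gap from the HOMO of partner A to the LUMO of partner B at B3LYP-D3(BJ)/def2-SVP, 6.5 eV.

How far has each bond come? The charges are IAO charges and the bond orders are of Wiberg's kind, in the IAO basis, at B3LYP-D3(BJ)/def2-SVP. Across the pair, partner A has given up 0.28 e of charge at the transition state, and partner B has taken up 0.28 e of charge at the transition state. Atom by atom, the path has -0.42 e on O2 at the reactant end of the path and -0.56 e on O2 at the transition state. The boron end has -0.34 e on B4 at the reactant end of the path and -0.16 e on B4 at the transition state. The bond order of H4-C7 at the transition state, 0.45, is larger than that of H5-O2, 0.27, and the bond order of B4-H4 at the transition state, 0.49, is smaller than that of H5-N5, 0.62. The carbon-oxygen and boron-nitrogen bonds have a C7-O2 bond order of 1.36 at the transition state and a B4-N5 bond order of 0.93. H4-C7 stands at 47% of its change in bond order, and B4-H4 stands at 49% of its change in bond order. H5-O2 stands at 31% of its change in bond order, and H5-N5 stands at 31% of its change in bond order. The four forming and breaking bonds have made 39% of their change in bond order on average. The blind forecast that the transition state would be central does not hold: this is an early transition state.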